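At the reactant end of the path two separate molecules face each other. One is `C=C[C:2]#[N+:7][O-:8]`, in which a vinyl group is attached to C2, C2 is drawn with a triple bond to the positively charged N7, and N7 carries the negatively charged O8. The other is `O=[N+]([O-])/[CH:3]=[CH:9]/C(F)(F)F`, an alkene in which C3 bears the nitro group and C9 bears the trifluoromethyl group, the two groups standing trans across the double bond. The product, `C=C[C:2]1=[N:7][O:8][C@H:3]([N+](=O)[O-])[C@H:9]1C(F)(F)F`, is a ring of five atoms in which C2, N7, O8, C3 and C9 follow one another.

Reading the two ends against each other gives the list of changes. C2-C9 forms and O8-C3 forms. C2-N7 drops to a double bond, and C9-C3 drops to a single bond. The vinyl group on C2, the nitro group on C3 and the trifluoromethyl group on C9 are drawn the same on both sides. The connectivity also fixes the orientation of the addition: the carbon end of the three-atom unit meets the alkene carbon with the trifluoromethyl group, and the oxygen end meets the alkene carbon with the nitro group.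

The drawings leave several things open. Does the ring close in a single passage, or is there a stop on the way? Where on that passage does the transition state lie? How high is it? And where do the two new bonds stand at each end of the stretch in which they change?

Two conventions are needed for what comes next. On the energies: unless something else is named, an energy here is an electronic energy at B3LYP-D3(BJ)/def2-SVP in the gas phase, and a barrier is counted from the complex of the two partners. On the electronic descriptors: the charges are IAO charges and the bond orders are of Wiberg's kind, in the IAO basis.

The place to look at the start is the pair of gaps between the two molecules, from C2 to C9 and from O8 to C3. In the calculation, at 2% of the stretch of the path in which the bonds change the electronic energy at B3LYP-D3(BJ)/def2-SVP in the gas phase is 6.3 kcal/mol above the complex of the two partners, with C2-C9 at 2.58 Å (bond order 0.06), O8-C3 at 2.53 Å (0.06).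

As to the form of the passage, the path runs in one stage. At the transition state the reacting atoms form a ring of five atoms. As to its place on the path, the transition state lies at 37% of the stretch of the path in which the bonds change. In terms of bond progress, judged by how far the bond changes have come, the transition state is early.

How high is this point? The optimised saddle point corresponds to a barrier in electronic energy above the complex of the two partners at B3LYP-D3(BJ)/def2-SVP in the gas phase that comes to 12.4 kcal/mol. A single-point energy on the same geometries yields a barrier in electronic energy above the complex of the two partners at ωB97M-V/def2-TZVP//B3LYP-D3(BJ)/def2-SVP in the gas phase that comes to 15.3 kcal/mol.

What can be said of the pace of the two new bonds is confined to their midpoints. Computed along the path, C2-C9 reaches half of its change at 48% of the stretch of the path in which the bonds change. For the other contact, O8-C3 reaches half of its change at 60% of that stretch.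

What remains is the product end, where the same two distances are to be read again as bonds of the closed ring, along with the energy at which the stretch finishes. There, at 100% of the stretch of the path in which the bonds change the electronic energy at B3LYP-D3(BJ)/def2-SVP in the gas phase is 29.3 kcal/mol below the complex of the two partners, with C2-C9 at 1.58 Å (bond order 0.94), O8-C3 at 1.51 Å (0.91).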